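Student: What happens at the reacting atoms of this selenium compound, and how far apart do two kinds of calculation put its barrier?

Tutor: Let us begin with the groups on and next to the reacting atoms, in the reaction as drawn: `COC(=O)c1ccc([CH2:3][CH2:2][Se@:1](C)=[O:7])cc1>>COC(=O)c1ccc([CH:3]=[CH2:2])cc1.C[Se:1][OH:7]`.

The step drawn here, read from left to right, is a selenoxide syn elimination.

On the left stands a single molecule, `COC(=O)c1ccc([CH2:3][CH2:2][Se@:1](C)=[O:7])cc1`. Its skeleton is a benzene ring with two groups para to each other: a methyl ester and a two-carbon chain. C3 is the chain carbon joined to the ring. It carries two hydrogens, one of them the named H3, and it is bonded to C2. C2 is a methylene carbon joined to C3 and to Se1. Se1 carries C2, a methyl group and O7, which is drawn doubly bonded to the selenium, and the structure as drawn marks the selenium as a stereocentre. O7 bears no hydrogen in this molecule. H3 and O7 are linked through the chain of C3, C2 and Se1. The ring, the ester group and the methyl group on selenium carry no reacting label.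

Now the changes between those named atoms. The H3-C3 bond breaks, and H3-O7 forms. The C2-Se1 bond breaks. C3-C2 rises to a double bond, and Se1-O7 drops to a single bond.

Two molecules stand on the right. In `[CH2:2]=[CH:3]c1ccc(C(=O)OC)cc1` the ring bears a new vinyl group, with C2 as its methylene end. In `C[Se:1][OH:7]` Se1 bears its methyl group and O7, and O7 bears the former H3.

Counted from the reactant at its lowest located minimum: electronic energies, gas phase, geometries from B3LYP-D3(BJ)/def2-SVP throughout.

16.8 kcal/mol at B3LYP/def2-SVP, 17.7 kcal/mol at B3LYP-D3(BJ)/def2-SVP: this step's barrier moves by +0.9 kcal/mol between the two.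

Eight of ten of the 35 steps of its class computed alike show a move between -0.1 kcal/mol and +0.9 kcal/mol, with a median of +0.6 kcal/mol: this step lies at the upper edge of that span.

In eight of ten or more of these steps the class's median, added to the barrier at B3LYP/def2-SVP, gave the barrier at B3LYP-D3(BJ)/def2-SVP to within 0.7 kcal/mol: on a next step of the class computed alike allow for that much.

This step's own sum, 17.4 kcal/mol, misses its barrier at B3LYP-D3(BJ)/def2-SVP by 0.3 kcal/mol: within the allowance; taken as it is, the barrier at B3LYP/def2-SVP misses that at B3LYP-D3(BJ)/def2-SVP by 0.9 kcal/mol; this step is itself among the 35 steps counted.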